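Which bonds change in `C[C:2](=O)[C:6](N)(N)[C:5](O)=[O:8]>>C[C:2](=O)[O:8][C:5](O)=[C:6](N)N`, what barrier do two kinds of calculation give this step, and what allowance does its class call for on a next step? The bond C2-O8 has to be made and the bond C6-C2 has to be broken. Its class: steps of two public data sets, computed anew, in which bonds between the same elements form, break and change their order in the same pattern.

The reactant is one neutral molecule, a carboxylic acid with an acetyl group and two amino groups on the same carbon, and the product is an isomer of it: nothing enters and nothing leaves. That carbon is C6, which carries four single bonds: to the two amino groups, to C2 and to C5. C2 is the carbonyl carbon of the acetyl group, and besides its bond to C6 it bears a methyl group and a doubly bonded oxygen. C5 is the carbon of the acid group: it bears a hydroxyl group, its single bond to C6 and a double bond to O8. O8 has C5 as its sole neighbour, and the chain O8, C5, C6, C2 puts three bonds between O8 and C2. No hydrogen changes its atom in this step, and the methyl group, the hydroxyl group and the amino groups all stay where they are drawn. At the saddle point the reacting atoms C2, C6, C5 and O8 form a ring of four atoms.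

In the product the acetyl group stands on O8: the new bond C2-O8 makes O8 an ester oxygen, singly bonded to both C2 and C5. C6-C5 rises to a double bond, and C6 now bears the two amino groups and C5 alone. C5-O8 drops to a single bond, and C5 keeps its hydroxyl group.

Geometries from B3LYP-D3(BJ)/def2-SVP; on them electronic energies in the gas phase, barriers from the minimum at the reactant end of the path. +1.7 kcal/mol: by so much this step's barrier moves from M06-2X/def2-TZVP, 63.9 kcal/mol, to ωB97M-V/def2-TZVP, 65.6 kcal/mol. For that change the class's median is -0.4 kcal/mol over 241 steps computed alike; eight of ten lie between -1.3 kcal/mol and +0.7 kcal/mol; this step lies over the upper end of that span. Between M06-2X/def2-TZVP and ωB97M-V/def2-TZVP the class's median move is small, -0.4 kcal/mol: on a next step of this class computed alike it is the allowance that counts: 1.1 kcal/mol around the barrier at M06-2X/def2-TZVP with the median added, as in eight of ten or more of these steps. For this step the sum did not come within the allowance: 63.5 kcal/mol, 2.1 kcal/mol from its barrier at ωB97M-V/def2-TZVP; without the median added the miss is 1.7 kcal/mol; this step is itself among the 241 steps counted.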